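Question: how high is the barrier for this ring to lose carbon dioxide at each of four levels of theory, and how far does each level stand from the level of the geometry?

Answer: the reactant `C[C@@H:1]1[C:7](=O)[O:3][CH2:2][CH:5]=[C:6]1Cl` is a six-membered ring of C1, C7, O3, C2, C5 and C6. C1 carries a methyl group and a hydrogen and is bonded to the carbonyl carbon C7 and to C6. C6 carries the chlorine and is joined to C5 by a double bond. C2 is a methylene group between C5 and the ring oxygen O3. As drawn, from left to right, this step is a retro-hetero-Diels-Alder loss of carbon dioxide from a 3,6-dihydro-2-pyranone to a diene. Two bonds break, C1-C7 and C2-O3, and the ring opens at both. C1-C6 rises to a double bond, C5-C2 rises to a double bond, and C6-C5 drops to a single bond. O3-C7 rises to a double bond in the carbon dioxide `O=C=O`. The methyl group stays on C1 and the chlorine stays on C6 in the diene `C=C/C(Cl)=C\C`.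

How high is the saddle point between these structures, and how much does that number depend on the level? The saddle point and the minima on both sides were optimised at B3LYP-D3(BJ)/def2-SVP in gas phase. Every other level named here is a single point on those structures. What follows is electronic energy at B3LYP-D3(BJ)/def2-SVP in the gas phase wherever nothing else is named, with each barrier counted from the reactant at its lowest located minimum. The passage from the ring to the saddle point meets a barrier of 44.1 kcal/mol in electronic energy above the reactant at its lowest located minimum at B3LYP-D3(BJ)/def2-SVP in the gas phase. The complete step, from the ring to the diene and carbon dioxide, carries a 1.2 kcal/mol reaction energy in electronic energy between the separate, relaxed molecules of the two sides at B3LYP-D3(BJ)/def2-SVP in the gas phase.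

The next level retains the functional of the geometry's level and exchanges the basis set. The same step now shows a barrier of 43.2 kcal/mol in electronic energy above the reactant at its lowest located minimum at B3LYP-D3(BJ)/6-31G(d)//B3LYP-D3(BJ)/def2-SVP in the gas phase. Its reaction side carries a 2.4 kcal/mol reaction energy in electronic energy between the separate, relaxed molecules of the two sides at B3LYP-D3(BJ)/6-31G(d)//B3LYP-D3(BJ)/def2-SVP in the gas phase. In electronic energy in the gas phase, the change from B3LYP-D3(BJ)/def2-SVP to B3LYP-D3(BJ)/6-31G(d)//B3LYP-D3(BJ)/def2-SVP moves the barrier, counted from the reactant at its lowest located minimum, by 0.9 kcal/mol, which counts as about the same.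

The third level retains that basis set and exchanges the functional. Here the calculation gives a barrier of 53.8 kcal/mol in electronic energy above the reactant at its lowest located minimum at M06-2X/6-31G(d)//B3LYP-D3(BJ)/def2-SVP in the gas phase. For the complete step there is a 6.9 kcal/mol reaction energy in electronic energy between the separate, relaxed molecules of the two sides at M06-2X/6-31G(d)//B3LYP-D3(BJ)/def2-SVP in the gas phase. In electronic energy in the gas phase, the change from B3LYP-D3(BJ)/def2-SVP to M06-2X/6-31G(d)//B3LYP-D3(BJ)/def2-SVP raises the barrier, counted from the reactant at its lowest located minimum, by 9.7 kcal/mol.

The remaining level differs from the geometry's level in both functional and basis set. The saddle point now stands at a barrier of 50.2 kcal/mol in electronic energy above the reactant at its lowest located minimum at ωB97M-V/def2-TZVP//B3LYP-D3(BJ)/def2-SVP in the gas phase. The complete step comes out with a 1.1 kcal/mol reaction energy in electronic energy between the separate, relaxed molecules of the two sides at ωB97M-V/def2-TZVP//B3LYP-D3(BJ)/def2-SVP in the gas phase. In electronic energy in the gas phase, the change from B3LYP-D3(BJ)/def2-SVP to ωB97M-V/def2-TZVP//B3LYP-D3(BJ)/def2-SVP raises the barrier, counted from the reactant at its lowest located minimum, by 6.2 kcal/mol.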